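`C/[N:8]=[N+:5](\C)[N-:9]C.COC(=O)[CH:6]=[CH2:3]>>COC(=O)[C@@H:6]1[N:9](C)[N:5](C)[N:8](C)[CH2:3]1`

`CC[N-:9]/[N+:5](C)=[N:8]/C.COC(=O)[CH:6]=[CH2:3]>>CC[N:9]1[N:5](C)[N:8](C)[CH2:3][C@@H:6]1C(=O)OC`

The two reactions shown share their class: either one, taken from left to right as drawn, is a 1,3-dipolar cycloaddition of an azimine to an alkene.

Same in both the methyl member and the ethyl member: the alkene on the left-hand side, with C3 as its methylene end and C6 carrying the methoxycarbonyl group, and the azimine's chain of nitrogens N8, N5 and N9. N8 and N5 each bear a methyl group; N5 has the formal plus charge and N9 the formal minus charge. The right-hand side of each member is one neutral molecule, with a ring of five atoms running N9, N5, N8, C3, C6 and back to N9. It has two bonds that the left-hand side lacks: N8-C3 forms at the methylene end, and N9-C6 forms at the ester-bearing carbon. Two double bonds are gone: N8-N5 drops to a single bond, and C3-C6 drops to a single bond.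

The one changed group is the substituent on N9: methyl in the methyl member, ethyl in the ethyl member. On the left-hand side it sits on the negatively charged end of the chain, directly on an atom whose bonds change. On the right-hand side it sits on that same atom, N9, now a ring atom joined to C6 by the new bond.

The same structures, those optimised at B3LYP-D3(BJ)/def2-SVP, are used at both levels; a reaction energy is, for both members, the difference between the separate, relaxed molecules of the two sides, left-hand side subtracted from right-hand side; the four reaction energies are electronic energies, computed for the gas phase; a difference of 1.0 kcal/mol or less is too close to call; above that, the lower reaction energy is the more negative or less positive one.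

Taken at B3LYP-D3(BJ)/def2-SVP, the reaction energy is -31.5 kcal/mol in the methyl member's case and -29.6 kcal/mol in the ethyl member's; the two differ by 1.9 kcal/mol, with the methyl member the lower.

At B3LYP-D3(BJ)/def2-TZVP the methyl member shows a reaction energy of -23.0 kcal/mol, the ethyl member one of -20.6 kcal/mol: the methyl member is lower in reaction energy by 2.4 kcal/mol.

The difference, the ethyl member's reaction energy less the methyl member's, is what a formal exchange would cost or give: the ethyl member's reaction forwards together with the methyl member's backwards.

The methyl member's reaction energy shifts by +8.5 kcal/mol between B3LYP-D3(BJ)/def2-SVP and B3LYP-D3(BJ)/def2-TZVP; the ethyl member's shifts by +9.0 kcal/mol; that takes the difference from +1.9 kcal/mol to +2.4 kcal/mol: a change of 0.5 kcal/mol.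

In this class, where 289 pairs of 214 reactions are counted, the median sizes are 10.1 kcal/mol for the shift of a reaction energy and 0.6 kcal/mol for the change of a difference; in eight pairs out of ten the change stays at 1.4 kcal/mol or less; of 224 pairs with a lower member at B3LYP-D3(BJ)/def2-SVP, that member is still the lower at B3LYP-D3(BJ)/def2-TZVP in 201, the other one in 1, and the call is too close in 22; this pair is part of that count.

Looking ahead to the next pair of this class, the difference at B3LYP-D3(BJ)/def2-SVP is kept as the estimate at B3LYP-D3(BJ)/def2-TZVP, with 1.4 kcal/mol either way covering eight cases out of ten; of the 224 ranked pairs the ranking survives in 201; the 0.6 kcal/mol of a difference compares with 10.1 kcal/mol for a reaction energy on its own: at least double; what is measured is the change of level, not the error of either level.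

This pair: a change of 0.5 kcal/mol in the difference, within the 1.4 kcal/mol that covers eight pairs in ten; and the methyl member keeps the lower reaction energy from B3LYP-D3(BJ)/def2-SVP to B3LYP-D3(BJ)/def2-TZVP.

How often such an estimate holds was counted on some computed cases of the class; for further cases it may hold less often.

On the same geometries the more reliable ωB97M-V/def2-TZVP gives reaction energies of -34.4 kcal/mol for the methyl member and -32.1 kcal/mol for the ethyl member.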